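The reactant `[CH3:5][NH:6][C:3](=O)[CH:7](C)C` is a secondary amide. Its carbonyl carbon C3 carries, on one side, the carbon C7, which bears two methyl groups and the hydrogen H7. On the other side stands the nitrogen N6, which bears one hydrogen of its own and the methyl carbon C5, and H5 is one of the hydrogens on C5. The labelled reaction is `C[CH:7](C)[C:3](=O)[NH:6][CH3:5]>>C[C:7](C)=[C:3]([O-])[NH:6][CH2+:5].[H][H]`. As drawn, C7-H7 breaks and C5-H5 breaks, and H5-H7 forms, so that dihydrogen `[H][H]` leaves. What remains is `[CH2+:5][NH:6][C:3]([O-])=[C:7](C)C`, drawn with a negative formal charge on the oxygen and a positive formal charge on C5. In the drawing C3-C7 rises to a double bond, and the bond from C3 to the oxygen drops to a single bond. The reacting atoms H7, C7, C3, N6, C5 and H5 form a ring of six atoms at the transition state.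

From the structures alone, the forecaster reasoned that H7 would leave in the manner of a proton, its bonding pair being pushed toward the carbonyl group. It reasoned that H5 would leave in the manner of a hydride, since C5 should be left short of electrons. The forecaster argued that the hydrogen next to the carbonyl group should be the easier one to loosen, so that C7-H7 would lengthen first and C5-H5 would give way only afterwards. With that sequence through a single saddle point, the path was expected to show two distinguishable stages. The forecaster judged that a charge-separated product with no medium around it should lie high in energy, so that the transition state would come late. It thought that carbon-hydrogen bonds given up against a hydrogen-hydrogen contact that is still weak should be costly, and it guessed its barrier on that reasoning.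

Two conventions are needed to follow the path. On the energies, energies are given in electronic energy at B3LYP-D3(BJ)/def2-SVP in the gas phase, unless something else is named, and a barrier is counted from the minimum at the reactant end of the path. On the bonds, bond orders are Wiberg bond orders in the IAO basis and charges are IAO charges.

What there is to look at near the reactant end of the path is the distance between the two hydrogens and the state of the two carbon-hydrogen bonds: at 5% of the stretch of the path in which the bonds change the electronic energy at B3LYP-D3(BJ)/def2-SVP in the gas phase is 43.3 kcal/mol above the minimum at the reactant end of the path, with H5-H7 at 1.66 Å (bond order 0.04), C5-H5 at 1.24 Å (0.91), C7-H7 at 1.23 Å (0.83).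

The next question is where the top of the path lies and how high it is. In the calculation, the transition state lies at 50% of the stretch of the path in which the bonds change. The climb to that point comes out as a 90.9 kcal/mol barrier in electronic energy above the minimum at the reactant end of the path at B3LYP-D3(BJ)/def2-SVP in the gas phase. On the same geometries, the second level yields a 99.6 kcal/mol barrier in electronic energy above the minimum at the reactant end of the path at ωB97M-V/def2-TZVP//B3LYP-D3(BJ)/def2-SVP in the gas phase. As for the height, the blind forecast of 88.0 kcal/mol for the barrier in electronic energy above the minimum at the reactant end of the path at B3LYP-D3(BJ)/def2-SVP in the gas phase was 2.9 kcal/mol too low. The blind forecast that the transition state would be late holds: judged by how far the bond changes have come, the transition state is late.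

Beyond the saddle point, the same three bonds are worth inspecting again, alongside the energy that the path retains there: at 74% of the stretch of the path in which the bonds change the electronic energy at B3LYP-D3(BJ)/def2-SVP in the gas phase is 88.3 kcal/mol above the minimum at the reactant end of the path, with H5-H7 at 0.80 Å (bond order 0.85), C5-H5 at 2.14 Å (0.09), C7-H7 at 2.00 Å (0.10).

There remains the question of how the two carbon-hydrogen bonds stand relative to each other. At the saddle point itself, C7-H7 and C5-H5 are about equally far along at the transition state. Regarding the sequence over the whole path, the blind forecast that C7-H7 would change before C5-H5 along the path does not hold: along the path C7-H7 and C5-H5 change together. The partner of H5 on either side can be asked about in the same way, and the computed path shows that along the path C5-H5 and H5-H7 change together. Concerning the number of stages, the blind forecast that the path would run in two stages does not hold: along the path the bonds change in one stage.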